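What could the forecaster see, and what not? It saw the drawn structures, the list of bonds that change and the question asked; it saw no length, no bond order and no energy. The reactant is `C=[C:7]([CH:3]=O)/[C:1](N)=[CH:8]\N` and the product is `C=[C:7]=[C:1](N)[CH:8](N)[CH:3]=O`. In the reactant the formyl carbon C3 is bonded to C7. In the product it is bonded to C8. Between the two drawings C3-C8 forms and C7-C3 breaks. The reacting atoms C3, C7, C1 and C8 make a ring of four atoms at the saddle point.

What has to be known to guess a barrier from that alone? The forecaster pictured C3 bridging C7 and C8 at once in a four-centre arrangement. It reasoned that both partial bonds would be stretched there. The forecaster thought that the amino groups on C1 and C8 should make C8 a good partner for the formyl carbon, and that this push and pull would take something off the cost. It reasoned that the intrinsic price of a four-centre shift of a carbon atom would remain. The forecaster argued that the product would give up the conjugation of the reactant and should therefore lie above it. From that the forecaster inferred a late transition state, so that the new bond was expected to be the shorter of the two partial bonds.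

Whose numbers can be set against this, and of what kind are they?

The RGD1 data set gives the saddle point and the energies: electronic energies at B3LYP-D3/TZVP in the gas phase, each side as the set optimised it. Ours, on the set's geometries, are the bond orders (Wiberg, IAO basis) and the IAO charges, at B3LYP-D3(BJ)/def2-SVP. The set assigned the saddle point to this reaction with a trained classifier, and it reports no path followed from it at a DFT level.

How long are the two partial bonds in the four-membered ring? The calculation gives lengths of 1.83 Å for C3-C8 and 1.86 Å for C7-C3 at the transition state. How much bonding do these lengths carry? The calculation finds a C3-C8 bond order of 0.56 and a C7-C3 bond order of 0.55. What share of its change does each stand for? On the new bond: C3-C8 has made 59% of its change in bond order. On the old one: C7-C3 has made 48% of its change in bond order. On both: the two forming and breaking bonds have made 53% of their change in bond order on average. The two bonds that hold the three-carbon unit show a C1-C7 bond order of 1.16 and a C1-C8 bond order of 1.12. Where does the charge sit? The calculation puts a charge of 0.19 e on C3, a charge of -0.11 e on C7 and a charge of -0.08 e on C8.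

How high is the saddle point? The calculation gives a barrier of 59.4 kcal/mol above the reactant. Where does the product lie? The calculation gives a reaction energy that comes to 15.0 kcal/mol. For the way back it gives a 44.4 kcal/mol reverse barrier above the product.

Now the items one by one. On the forming bond: the blind forecast of 2.05 Å for C3-C8 at the transition state is 0.22 Å longer than the calculated value. On the breaking bond: the forecast of 2.12 Å for C7-C3 is 0.26 Å longer than the calculated value. On the position of the saddle point: the blind forecast that the transition state would be late does not hold: the saddle point is central. On the height: the blind forecast of 42.0 kcal/mol for the barrier lies 17.4 kcal/mol under the calculated value.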